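Four bonds are at stake in `C[C@:1]1(c2ccc(Cl)cc2)[CH:2]=[CH:9][S:4]1>>C/[C:1](c1ccc(Cl)cc1)=[CH:2]/[CH:9]=[S:4]`: S4-C1, S4-C9, C2-C1 and C9-C2. The drawn ring consists of four atoms, C1, C2, C9 and S4, and C1 carries a methyl group and a para-chlorophenyl group. S4-C1 breaks, and the ring opens. S4-C9 rises to a double bond, C2-C1 rises to a double bond, and C9-C2 drops to a single bond. The product is an open chain with sulfur at one end.

The step drawn here, read from left to right, is a four-electron ring opening of a 2H-thiete.

The saddle point and the minima on both sides were optimised at B3LYP-D3(BJ)/def2-SVP, and each further level in this discussion is a single point on those structures. Two questions are open. How high is the barrier to this opening, and what is the energy of the open chain relative to the ring? A third question concerns how far each answer differs from level to level. What follows is electronic energy at B3LYP-D3(BJ)/def2-SVP in the gas phase wherever nothing else is named, with each barrier counted from the reactant at its lowest located minimum.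

On the level of the optimisation itself, the calculation finds a barrier of 19.6 kcal/mol in electronic energy above the reactant at its lowest located minimum at B3LYP-D3(BJ)/def2-SVP in the gas phase. For the overall step, it gives a reaction energy of -12.4 kcal/mol in electronic energy between the separate, relaxed molecules of the two sides at B3LYP-D3(BJ)/def2-SVP in the gas phase.

What does the barrier come to when the basis set is kept and the functional is exchanged? This single point yields a barrier of 24.2 kcal/mol in electronic energy above the reactant at its lowest located minimum at PBE0-D3(BJ)/def2-SVP//B3LYP-D3(BJ)/def2-SVP in the gas phase. The overall step comes out with a reaction energy of -7.6 kcal/mol in electronic energy between the separate, relaxed molecules of the two sides at PBE0-D3(BJ)/def2-SVP//B3LYP-D3(BJ)/def2-SVP in the gas phase. Set against the starting level, going from B3LYP-D3(BJ)/def2-SVP to PBE0-D3(BJ)/def2-SVP//B3LYP-D3(BJ)/def2-SVP, in electronic energy in the gas phase, raises the barrier, counted from the reactant at its lowest located minimum, by 4.6 kcal/mol.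

The next question reverses the exchange: the functional is kept, and the basis set is replaced. Here the calculation arrives at a barrier of 24.2 kcal/mol in electronic energy above the reactant at its lowest located minimum at PBE0-D3(BJ)/def2-TZVP//B3LYP-D3(BJ)/def2-SVP in the gas phase. The overall step stands at a reaction energy of -7.6 kcal/mol in electronic energy between the separate, relaxed molecules of the two sides at PBE0-D3(BJ)/def2-TZVP//B3LYP-D3(BJ)/def2-SVP in the gas phase. Against the starting level, going from B3LYP-D3(BJ)/def2-SVP to PBE0-D3(BJ)/def2-TZVP//B3LYP-D3(BJ)/def2-SVP, in electronic energy in the gas phase, raises the barrier, counted from the reactant at its lowest located minimum, by 4.7 kcal/mol.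

One level remains, and its name differs from the others in both of its parts. For the saddle point, it gives a barrier of 26.4 kcal/mol in electronic energy above the reactant at its lowest located minimum at ωB97X-D/6-311+G(d,p)//B3LYP-D3(BJ)/def2-SVP in the gas phase. The overall step then carries a reaction energy of -9.0 kcal/mol in electronic energy between the separate, relaxed molecules of the two sides at ωB97X-D/6-311+G(d,p)//B3LYP-D3(BJ)/def2-SVP in the gas phase. Measured once more against the starting level, going from B3LYP-D3(BJ)/def2-SVP to ωB97X-D/6-311+G(d,p)//B3LYP-D3(BJ)/def2-SVP, in electronic energy in the gas phase, raises the barrier, counted from the reactant at its lowest located minimum, by 6.8 kcal/mol.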